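`O[C:4]1=[CH:8][N:1]=[CH:7][CH2:9]1`

Student: What happens to the barrier of this ring opening when I quote it at a level other than the one that gave the geometry?

Tutor: Begin with the bonds. One bond, C9-C7, breaks, and no bond forms. Here is the whole step: `O[C:4]1=[CH:8][N:1]=[CH:7][CH2:9]1>>O[C:4]([CH:8]=[N+:1]=[CH-:7])=[CH2:9]`. The reactant `O[C:4]1=[CH:8][N:1]=[CH:7][CH2:9]1` is a ring in which the methylene carbon C9 is joined to C4, the carbon with the hydroxyl group, and to C7. In the drawing, C9-C4 rises to a double bond and C4-C8 drops to a single bond. C8-N1 rises to a double bond as well. The product `O[C:4]([CH:8]=[N+:1]=[CH-:7])=[CH2:9]` is an open chain, drawn with a positive formal charge on N1 and a negative one on C7. At the saddle point the reacting atoms form a ring of five atoms.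

The saddle point and the minima on both sides of it were optimised at B3LYP-D3(BJ)/def2-SVP. The three other levels are single points on those geometries. Two questions are open. What does each of these levels do to the barrier? And how high is the barrier at each of them?

An energy needs a convention, and it is this: barriers are counted from the minimum at the reactant end of the path; unless something else is named they are given in electronic energy, in the gas phase, at B3LYP-D3(BJ)/def2-SVP.

Take the shifts, starting with the level that keeps the basis set of the geometry. In the calculation, going from B3LYP-D3(BJ)/def2-SVP to B3LYP/def2-SVP//B3LYP-D3(BJ)/def2-SVP, in electronic energy in the gas phase, moves the barrier, counted from the minimum at the reactant end of the path, by 0.4 kcal/mol, which counts as about the same. Next come the two levels with the other basis set, each with its own name. For the one, going from B3LYP-D3(BJ)/def2-SVP to M06-2X/def2-TZVP//B3LYP-D3(BJ)/def2-SVP, in electronic energy in the gas phase, raises the barrier, counted from the minimum at the reactant end of the path, by 5.1 kcal/mol. For the other, going from B3LYP-D3(BJ)/def2-SVP to ωB97M-V/def2-TZVP//B3LYP-D3(BJ)/def2-SVP, in electronic energy in the gas phase, raises the barrier, counted from the minimum at the reactant end of the path, by 5.5 kcal/mol.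

Now the barriers themselves, in that order of levels. Computed on these geometries, the barrier in electronic energy above the minimum at the reactant end of the path in the gas phase, always with the saddle point and the minima on both sides as optimised at B3LYP-D3(BJ)/def2-SVP, comes to 54.1 kcal/mol at B3LYP-D3(BJ)/def2-SVP, 54.5 kcal/mol at B3LYP/def2-SVP, 59.3 kcal/mol at M06-2X/def2-TZVP and 59.6 kcal/mol at ωB97M-V/def2-TZVP.

The reaction energies answer a separate question, namely where the open chain lies against the ring. The geometry's own level yields a 42.1 kcal/mol reaction energy in electronic energy between the minima at the two ends of the path at B3LYP-D3(BJ)/def2-SVP in the gas phase. Beside it stands a 41.6 kcal/mol reaction energy in electronic energy between the minima at the two ends of the path at B3LYP/def2-SVP//B3LYP-D3(BJ)/def2-SVP in the gas phase. The third level has a 46.2 kcal/mol reaction energy in electronic energy between the minima at the two ends of the path at M06-2X/def2-TZVP//B3LYP-D3(BJ)/def2-SVP in the gas phase. The fourth comes out with a 49.1 kcal/mol reaction energy in electronic energy between the minima at the two ends of the path at ωB97M-V/def2-TZVP//B3LYP-D3(BJ)/def2-SVP in the gas phase.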